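Let us put the step on the board: `C[C:4](=O)[O:2][N-:8][C:1](=[O:3])[C:5]1(c2ccccc2Cl)CC1>>C[C:4](=O)[O-:2].Clc1ccccc1[C:5]1([N:8]=[C:1]=[O:3])CC1`. We read the left side atom by atom. N8 carries the negative charge and has two neighbours, O2 and C1. O2 bears an acetyl group through C4. C1 is a carbonyl carbon, double-bonded to O3 and joined to C5. C5 belongs to a cyclopropane ring, and it also bears a benzene ring with a chlorine on the carbon next to the point of attachment.

On the right side, the cyclopropane ring and the chlorinated benzene ring are still on C5. N8 now sits on C5, and C1 and O3 stand beyond N8. O2 and the acetyl part have become a separate ion.

As drawn, from left to right, this step is a Lossen rearrangement of an O-acyl hydroxamate anion to an isocyanate and a carboxylate ion.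

As drawn, C5-N8 forms, C5-C1 breaks and N8-O2 breaks, so C5 moves from C1 to N8 and O2 leaves the molecule. C1-N8 rises to a double bond. Every drawn change touches C5 or N8, and the drawing alone leaves the timing open.

To put heights on this path we need a convention: unless something else is named, barriers are counted from the minimum at the reactant end of the path and given in electronic energy, in a conductor-like polarizable continuum model of water, at B3LYP-D3(BJ)/ma-def2-SVP (with p functions on hydrogen); the geometries were optimised in that medium too. Bond orders are Wiberg bond orders in the IAO basis.

Our eyes go to the three bonds around C5 and N8. At 25% of the stretch of the path in which the bonds change, the electronic energy at B3LYP-D3(BJ)/ma-def2-SVP (with p functions on hydrogen) in a conductor-like polarizable continuum model of water is 23.3 kcal/mol above the minimum at the reactant end of the path, with C5-N8 at 2.17 Å (bond order 0.13), C5-C1 at 1.61 Å (0.77), N8-O2 at 1.94 Å (0.53).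

Where does the transition state lie? The transition state lies at 40% of the stretch of the path in which the bonds change.

How high is that saddle point? The calculation gives a 27.9 kcal/mol barrier in electronic energy above the minimum at the reactant end of the path at B3LYP-D3(BJ)/ma-def2-SVP (with p functions on hydrogen) in a conductor-like polarizable continuum model of water. Beside it stands a 32.4 kcal/mol barrier in electronic energy above the minimum at the reactant end of the path at ωB97M-V/def2-TZVP//B3LYP-D3(BJ)/ma-def2-SVP (with p functions on hydrogen) in a conductor-like polarizable continuum model of water.

How far have the bonds come at that saddle point? Judged by how far the bond changes have come at the transition state, 47% on average (under 40% early, over 60% late), the transition state is central; the per cent of the stretch says where it lies on the way, which is another measure.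

Do the bonds change together or one after the other? Along the path C5-N8 lags behind N8-O2, and along the path N8-O2 changes before C5-C1. Along the path the bonds change in one stage.

Now we return to N8-O2, with C5-N8 and C5-C1 beside it. At 48% of the stretch of the path in which the bonds change, the electronic energy at B3LYP-D3(BJ)/ma-def2-SVP (with p functions on hydrogen) in a conductor-like polarizable continuum model of water is 26.2 kcal/mol above the minimum at the reactant end of the path, with C5-N8 at 1.92 Å (bond order 0.42), C5-C1 at 1.76 Å (0.45), N8-O2 at 2.26 Å (0.13). From the point at 48% of that stretch the energy has 60.2 kcal/mol yet to fall to the minimum at the product end of the path. The whole step has a reaction energy that comes to -34.0 kcal/mol in electronic energy between the minima at the two ends of the path at B3LYP-D3(BJ)/ma-def2-SVP (with p functions on hydrogen) in a conductor-like polarizable continuum model of water.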